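`C[Si](C)(C)/[CH:3]=[CH:1]/[CH2:6][B:5](Cl)Cl>>C[Si](C)(C)[C@H:3]([CH:1]=[CH2:6])[B:5](Cl)Cl`

`Fc1ccc(/[CH:3]=[CH:1]/[CH2:6][B:5](Cl)Cl)cc1>>Fc1ccc([C@@H:3]([CH:1]=[CH2:6])[B:5](Cl)Cl)cc1`

The two reactions shown share their class: either one, taken from left to right as drawn, is a 1,3-borotropic shift of an allylboron compound.

The single change from one member to the other is the group on C3: the trimethylsilyl member carries a silicon atom with three methyl groups there, the 4-fluorophenyl member a benzene ring with fluorine on the ring carbon opposite the one bonded to C3. On the left-hand side of each reaction stands an open chain in which C3 is doubly bonded to C1, C1 is singly bonded to the methylene carbon C6, and C6 bears B5, a boron atom with two chlorine atoms. On the right-hand side C3 bears the varied group, a hydrogen atom and B5, and the chain ends in a terminal vinyl unit of C1 and C6. The new bond is B5-C3, and B5-C6 is lost. In both reactions C1-C3 drops to a single bond and C6-C1 rises to a double bond. On both sides the varied group is bonded directly to C3, an atom whose bonds change, and stands next to C1. On the left-hand side three bonds separate C3 from B5; on the right-hand side the group and B5 share C3.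

Lower means more negative or less positive, and a lower member is named only where the two differ by more than 1.0 kcal/mol; the four reaction energies are electronic energies, computed at B3LYP-D3(BJ)/def2-SVP; the structures of reactants and products were optimised once, in the gas phase, and both media use them; one definition serves both members: right-hand side less left-hand side, taken between the reactant and the product, each at its lowest located minimum. In the gas phase, -5.6 kcal/mol is computed as the reaction energy of the trimethylsilyl member, 6.1 kcal/mol as that of the 4-fluorophenyl member; the two differ by 11.7 kcal/mol, with the trimethylsilyl member the lower. In a conductor-like polarizable continuum model of acetonitrile the reaction energy of the trimethylsilyl member is -5.9 kcal/mol and that of the 4-fluorophenyl member 6.4 kcal/mol: the trimethylsilyl member is lower in reaction energy by 12.3 kcal/mol. On paper, the 4-fluorophenyl member's reaction forwards and the trimethylsilyl member's backwards add up to an exchange, whose energy is the 4-fluorophenyl member's reaction energy less the trimethylsilyl member's. On going from the gas phase to the conductor-like model of acetonitrile the reaction energy of the trimethylsilyl member shifts by -0.3 kcal/mol, the one of the 4-fluorophenyl member by +0.3 kcal/mol; the difference reads +11.7 kcal/mol in the gas phase and +12.3 kcal/mol in the conductor-like model of acetonitrile and so changes by 0.6 kcal/mol. For this class the count runs over 88 pairs, which draw on 89 reactions: a reaction energy shifts by 0.3 kcal/mol in the median, a difference by 0.4 kcal/mol (sizes only); eight in ten differences change by 0.7 kcal/mol at most; ranking is possible in the gas phase for 69 pairs: in the conductor-like model of acetonitrile the ranking comes out the same in 68, opposite in none, too close to call in 1; this pair is part of that count. On a further pair from this class, the difference in the conductor-like model of acetonitrile can be put equal to the one in the gas phase, a rule that is off by 0.7 kcal/mol or less eight times out of ten; in 68 of the 69 ranked pairs the lower member stays the same; single reaction energies are shifted no more than differences in this class: 0.3 kcal/mol against 0.4 kcal/mol in the median; the accuracy of the continuum model is not what these counts test. For this pair the rule is off by 0.6 kcal/mol, a miss within the 0.7 kcal/mol that covers eight pairs in ten; in the gas phase as in the conductor-like model of acetonitrile, the lower reaction energy belongs to the trimethylsilyl member.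

How often such an estimate holds was counted on some computed cases of the class; for further cases it may hold less often.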